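`C[C:9](=[O:6])[C:4](c1ccco1)=[C:10]=[O:1].CO[C:5]#[CH:7]>>CO[c:5]1[o:6][c:9](C)[c:4](-c2ccco2)[c:10](=[O:1])[cH:7]1`

`C[C:9](=[O:6])[C:4](c1ccco1)=[C:10]=[O:1].C[C:5]#[CH:7]>>C[c:9]1[o:6][c:5](C)[cH:7][c:10](=[O:1])[c:4]1-c1ccco1`

The two reactions drawn here belong to one class: read from left to right, each is a [4+2] cycloaddition of an alpha-oxoketene with an alkyne to a 4H-pyran-4-one.

The methoxy member and the methyl member differ in one group, the one on C5 of the alkyne: a methoxy group, linked through its oxygen, in the methoxy member, and a methyl group in the methyl member. The other partner is the same molecule in both reactions, an alpha-oxoketene. Its C4 carries a furyl group, is double-bonded to the ketene carbon C10, which bears O1, and is singly bonded to the acetyl carbon C9, which bears O6 and a methyl group. In each alkyne, C5 and C7 share the triple bond, and C7 carries a hydrogen.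

Two bonds form in both reactions: O6-C5 joins the acetyl oxygen to the substituted alkyne carbon, and C10-C7 joins the ketene carbon to the terminal alkyne carbon. No bond breaks outright. In the drawn product, O6-C9 drops to a single bond, C4-C10 drops to a single bond, C5-C7 drops to a double bond, and C9-C4 rises to a double bond. The varied group therefore sits directly on an atom that gains a bond.

Each product has a six-membered ring of O6, C5, C7, C10, C4 and C9. C10 is the ring carbonyl carbon bearing O1, C4 keeps the furyl group, C9 keeps its methyl group, and C7 keeps its hydrogen. On C5, the product of the methoxy member carries the methoxy group and that of the methyl member carries a second methyl group.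

No structure is optimised anew for the other kind of energy: geometries and harmonic frequencies are those of B3LYP-D3(BJ)/def2-SVP; the two barriers have the same kind of zero: the separated molecules; gaps of 1.0 kcal/mol or less are left uncalled; the barriers are given at B3LYP-D3(BJ)/def2-SVP, in the gas phase, all of them; for the free energies every molecule counts as an ideal gas at 1 atm and 298.15 K; the free energy, unlike the electronic energy, counts that two separate molecules give up free motion to reach one saddle point.

The barriers in electronic energy are 5.1 kcal/mol for the methoxy member and 14.1 kcal/mol for the methyl member; the methoxy member's is the lower by 9.0 kcal/mol.

The methoxy member comes to a barrier of 18.3 kcal/mol in free energy, the methyl member to one of 26.0 kcal/mol: the two lie 7.7 kcal/mol apart, and the methoxy member has the lower barrier.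

The barriers move by +13.2 kcal/mol for the methoxy member and by +11.9 kcal/mol for the methyl member between electronic energy and free energy: the gap (the methyl member's barrier less the methoxy member's) goes from +9.0 kcal/mol to +7.7 kcal/mol and so moves by 1.3 kcal/mol.

Across 301 counted pairs of 218 reactions in this class, the median size of a barrier's move is 12.7 kcal/mol, that of a gap's move 0.5 kcal/mol; 0.8 kcal/mol or less is the move of eight gaps in ten; among the 196 pairs with a called gap in electronic energy the order is the same in free energy for 170, the other way round for none and too close to call for 26; this pair is one of those counted.

If a further pair of this class is in question, the gap in free energy is estimated as the gap in electronic energy, plus or minus 0.8 kcal/mol in eight cases of ten; a single barrier is another matter: its median move, 12.7 kcal/mol, is at least twice the gap's, 0.5 kcal/mol; these numbers are on the change of the kind of energy alone, not on how true the harmonic treatment is.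

The gap of this pair moves by 1.3 kcal/mol, which lies beyond the 0.8 kcal/mol that covers eight cases of ten; the order of the two holds, with the methoxy member the lower in electronic energy as in free energy.

How often such an estimate holds was counted on some computed cases of the class; for further cases it may hold less often.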